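Let us read the board: `Fc1ccccc1[C:9]#[N+:4][S-:8].C[C:2](C=O)=[CH2:7]>>C[C@@:2]1(C=O)[S:8][N:4]=[C:9](c2ccccc2F)[CH2:7]1`. C9 carries a fluorophenyl ring and is bonded to N4, which bears a formal positive charge, and S8 at the end bears a formal negative charge. On the other partner, C2 carries a methyl group and a formyl group, and C7 is a bare methylene end. C9-C7 and S8-C2 are new bonds, C7-C2 drops to a single bond, and C9-N4 is drawn triple on the left and double on the right. The product is drawn with a five-membered ring. The saddle point we follow is the one with the formyl group s-cis to the reacting C7-C2 double bond.

The step drawn here, read from left to right, is a 1,3-dipolar cycloaddition of a nitrile sulfide to an alkene.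

The forecaster reasoned that the dipole's filled orbital should feed the empty orbital of the alkene. It expected sulfur on the substituted C2 to cost something in the transition state, and it expected the fluorophenyl ring to slow the dipole modestly. The forecaster thought the dipole intrinsically reactive because its sulfur end was poorly stabilized, so the addition should come easily. The forecaster reasoned that two new sigma bonds should replace one pi bond and the weak dipole, and that relief of the dipole's instability should add to the energy released.

Before we write any energy, one convention: unless something else is named, an energy here is an electronic energy at ωB97M-V/def2-TZVP on geometries from B3LYP-D3(BJ)/def2-SVP in the gas phase, and a barrier is counted from the separated molecules. The calculation places this saddle point at a barrier of 8.4 kcal/mol in electronic energy above the separated molecules at ωB97M-V/def2-TZVP//B3LYP-D3(BJ)/def2-SVP in the gas phase. As to the height of that climb, the blind forecast of 11.0 kcal/mol for the barrier in electronic energy above the separated molecules at ωB97M-V/def2-TZVP//B3LYP-D3(BJ)/def2-SVP in the gas phase was 2.6 kcal/mol too high.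

Now we walk through the kinds of energy. Zero-point energy is the vibrational energy that a molecule keeps even in the lowest state of every mode. With it included, we reach a barrier of 9.2 kcal/mol in electronic energy with zero-point energy above the separated molecules at ωB97M-V/def2-TZVP//B3LYP-D3(BJ)/def2-SVP in the gas phase. Enthalpy comes next, with a barrier of 8.8 kcal/mol in enthalpy above the separated molecules at ωB97M-V/def2-TZVP//B3LYP-D3(BJ)/def2-SVP in the gas phase. Free energy opens with a barrier of 21.7 kcal/mol in free energy (harmonic, 1 atm) above the separated molecules at ωB97M-V/def2-TZVP//B3LYP-D3(BJ)/def2-SVP in the gas phase. Changing the treatment of the low modes gives a barrier of 22.6 kcal/mol in free energy (low modes after Grimme, 1 atm) above the separated molecules at ωB97M-V/def2-TZVP//B3LYP-D3(BJ)/def2-SVP in the gas phase. The standard state is the remaining switch, and here we read a barrier of 19.8 kcal/mol in free energy (harmonic, 1 M) above the separated molecules at ωB97M-V/def2-TZVP//B3LYP-D3(BJ)/def2-SVP in the gas phase, and beside it a barrier of 20.7 kcal/mol in free energy (low modes after Grimme, 1 M) above the separated molecules at ωB97M-V/def2-TZVP//B3LYP-D3(BJ)/def2-SVP in the gas phase. We can also stay with the level that made the geometries: going from electronic energy to enthalpy at B3LYP-D3(BJ)/def2-SVP in the gas phase moves the barrier, counted from the separated molecules, by 0.5 kcal/mol, which counts as about the same, and going from electronic energy to free energy (harmonic, 1 atm) at B3LYP-D3(BJ)/def2-SVP in the gas phase raises the barrier, counted from the separated molecules, by 13.4 kcal/mol.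

Now we keep the structures and change the method. Keeping the structures of the saddle point and of the minima on both sides as B3LYP-D3(BJ)/def2-SVP gave them, the barrier in electronic energy above the separated molecules in the gas phase is 3.2 kcal/mol at B3LYP-D3(BJ)/def2-SVP, 8.2 kcal/mol at M06-2X/6-31G(d), 2.8 kcal/mol at PBE0-D3(BJ)/def2-SVP, 5.1 kcal/mol at PBE0-D3(BJ)/def2-TZVP and 8.4 kcal/mol at ωB97M-V/def2-TZVP. Taking each in turn, in electronic energy in the gas phase, the change from B3LYP-D3(BJ)/def2-SVP to M06-2X/6-31G(d)//B3LYP-D3(BJ)/def2-SVP raises the barrier, counted from the separated molecules, by 5.1 kcal/mol. Next, in electronic energy in the gas phase, the change from B3LYP-D3(BJ)/def2-SVP to PBE0-D3(BJ)/def2-SVP//B3LYP-D3(BJ)/def2-SVP moves the barrier, counted from the separated molecules, by 0.4 kcal/mol, which counts as about the same. Then, in electronic energy in the gas phase, the change from B3LYP-D3(BJ)/def2-SVP to PBE0-D3(BJ)/def2-TZVP//B3LYP-D3(BJ)/def2-SVP raises the barrier, counted from the separated molecules, by 2.0 kcal/mol.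

Where does the step lead? We reach a reaction energy of -40.3 kcal/mol in electronic energy between the minima at the two ends of the path at ωB97M-V/def2-TZVP//B3LYP-D3(BJ)/def2-SVP in the gas phase. We also note a reaction energy of -29.7 kcal/mol in electronic energy between the minima at the two ends of the path at B3LYP-D3(BJ)/def2-SVP in the gas phase. The calculation adds a reaction energy of -49.7 kcal/mol in electronic energy between the separate, relaxed molecules of the two sides at ωB97M-V/def2-TZVP//B3LYP-D3(BJ)/def2-SVP in the gas phase. The blind forecast of -42.0 kcal/mol for the reaction energy in electronic energy between the separate, relaxed molecules of the two sides at ωB97M-V/def2-TZVP//B3LYP-D3(BJ)/def2-SVP in the gas phase was 7.7 kcal/mol too high.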